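How high is the barrier of this step, and how far does the number differ from one level of theory to another?

Let us start with the bonds that have to be made in `[CH2:4]=[S+:7][O-:3].O=C/[CH:6]=[CH:2]/c1ccco1>>O=C[C@H:6]1[CH2:4][S:7][O:3][C@@H:2]1c1ccco1`: C4-C6 and O3-C2 are the two new bonds. Nothing has to break as drawn. C4-S7 drops to a single bond, and C6-C2 drops to a single bond. Read the left side slowly: the methylene carbon C4 is joined to S7, and S7 to O3, with a positive formal charge on S7 and a negative one on O3. In the other molecule, C6 carries the formyl group and C2 the furan ring. In the drawn product the charges are gone, and C6, C4, S7, O3 and C2 make a five-membered ring.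

The step drawn here, read from left to right, is a 1,3-dipolar cycloaddition of a sulfine (a thiocarbonyl oxide) to an alkene.

The search for the saddle point and for the minima on both sides was done at B3LYP-D3(BJ)/def2-SVP. The saddle point found there is exo, with the formyl group s-trans to the reacting C6-C2 double bond, and its reacting atoms form a ring of five atoms. Every other level is a single point: it takes those same structures and computes a new energy on them, with no new search. That leaves three questions for you. What does going to each other level do to the barrier? How high is the barrier at each level? And what is the reaction energy at each of them?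

One convention comes in here: energies are given in electronic energy at B3LYP-D3(BJ)/def2-SVP in the gas phase, unless something else is named, and a barrier is counted from the separated molecules. Take the shifts one at a time, starting with the two levels that pair one functional with two basis sets. With the first of that pair, in electronic energy in the gas phase, the change from B3LYP-D3(BJ)/def2-SVP to M06-2X/6-311+G(d,p)//B3LYP-D3(BJ)/def2-SVP raises the barrier, counted from the separated molecules, by 4.5 kcal/mol. With the second, in electronic energy in the gas phase, the change from B3LYP-D3(BJ)/def2-SVP to M06-2X/6-31G(d)//B3LYP-D3(BJ)/def2-SVP raises the barrier, counted from the separated molecules, by 3.4 kcal/mol. Next stands another functional, and here in electronic energy in the gas phase, the change from B3LYP-D3(BJ)/def2-SVP to PBE0-D3(BJ)/def2-TZVP//B3LYP-D3(BJ)/def2-SVP raises the barrier, counted from the separated molecules, by 6.7 kcal/mol. For the last level, in electronic energy in the gas phase, the change from B3LYP-D3(BJ)/def2-SVP to ωB97X-D/6-311+G(d,p)//B3LYP-D3(BJ)/def2-SVP raises the barrier, counted from the separated molecules, by 7.1 kcal/mol.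

Now the barriers themselves, in the same order, headed by the geometry's own level. Keeping the structures of the saddle point and of the minima on both sides as B3LYP-D3(BJ)/def2-SVP gave them, the barrier in electronic energy above the separated molecules in the gas phase is 8.6 kcal/mol at B3LYP-D3(BJ)/def2-SVP, 13.1 kcal/mol at M06-2X/6-311+G(d,p), 12.0 kcal/mol at M06-2X/6-31G(d), 15.3 kcal/mol at PBE0-D3(BJ)/def2-TZVP and 15.6 kcal/mol at ωB97X-D/6-311+G(d,p).

Now the reaction energies, in that order again. First stands a -34.7 kcal/mol reaction energy in electronic energy between the separate, relaxed molecules of the two sides at B3LYP-D3(BJ)/def2-SVP in the gas phase. Then comes a -40.2 kcal/mol reaction energy in electronic energy between the separate, relaxed molecules of the two sides at M06-2X/6-311+G(d,p)//B3LYP-D3(BJ)/def2-SVP in the gas phase. The second basis set brings a -44.8 kcal/mol reaction energy in electronic energy between the separate, relaxed molecules of the two sides at M06-2X/6-31G(d)//B3LYP-D3(BJ)/def2-SVP in the gas phase. The next functional brings a -24.7 kcal/mol reaction energy in electronic energy between the separate, relaxed molecules of the two sides at PBE0-D3(BJ)/def2-TZVP//B3LYP-D3(BJ)/def2-SVP in the gas phase. The last of the levels brings a -34.8 kcal/mol reaction energy in electronic energy between the separate, relaxed molecules of the two sides at ωB97X-D/6-311+G(d,p)//B3LYP-D3(BJ)/def2-SVP in the gas phase. Outside that comparison, ωB97M-V/def2-TZVP, which benchmarks usually find more accurate, gives this step a barrier of 19.5 kcal/mol and a reaction energy of -28.2 kcal/mol on the same geometries.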